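I start with what is drawn. One partner is `C=CC[N+:6](=[CH2:9])[O-:1]`. Its nitrogen N6 carries a formal positive charge, its oxygen O1 a formal negative one. N6 holds three things: the oxygen O1, a double bond to the methylene carbon C9, and an allyl group. C9 bears only hydrogens. The allyl double bond sits two carbons out from N6 and carries no label.

The other partner is `OC[C:7]#[CH:5]`. C5 is the terminal carbon of the triple bond and bears one hydrogen. C7 is the inner carbon, and it holds the hydroxymethyl group.

Now the product, `C=CC[N:6]1[CH2:9][CH:5]=[C:7](CO)[O:1]1`. I trace its ring: O1, N6, C9, C5, C7, back to O1. Five atoms. The allyl group is still on N6 and the hydroxymethyl group is still on C7. So the oxygen has gone to the substituted carbon of the alkyne, and the methylene carbon to the terminal one.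

I list the changes. C9-C5 forms. O1-C7 forms. C9-N6 drops to a single bond. C5-C7 is drawn triple in the alkyne and double in the ring. The reacting atoms form a ring of five atoms at the transition state.

What is open? Do the two new bonds close together or one after the other? Where on the path does the transition state lie? How high is it?

I need two conventions in place. On bond orders: bond orders are Wiberg bond orders in the IAO basis. On energies: what follows is electronic energy at B3LYP-D3(BJ)/def2-SVP in the gas phase wherever nothing else is named, with each barrier counted from the complex of the two partners.

I walk the path from the reactant end and watch the two gaps, carbon to carbon and oxygen to carbon. In the calculation, 2% into the stretch of the path in which the bonds change, the electronic energy at B3LYP-D3(BJ)/def2-SVP in the gas phase stands at 6.1 kcal/mol above the complex of the two partners; C9-C5 is 2.58 Å long (bond order 0.07), O1-C7 is 2.60 Å long (0.05).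

Next I want the top of the climb. The calculation finds that the transition state comes at 36% of the stretch of the path in which the bonds change. The height there comes out as a 15.0 kcal/mol barrier in electronic energy above the complex of the two partners at B3LYP-D3(BJ)/def2-SVP in the gas phase. Single points on the same geometries give an 18.6 kcal/mol barrier in electronic energy above the complex of the two partners at ωB97M-V/def2-TZVP//B3LYP-D3(BJ)/def2-SVP in the gas phase.

I go on past the top, toward the product end. Here I look at the same two contacts again and set their lengths and bond orders side by side. On the computed path, 75% into the stretch of the path in which the bonds change, the electronic energy at B3LYP-D3(BJ)/def2-SVP in the gas phase stands at 8.1 kcal/mol below the complex of the two partners; C9-C5 is 1.58 Å long (bond order 0.92), O1-C7 is 1.84 Å long (0.69).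

That leaves the question of sequence between the carbon-carbon contact and the oxygen-carbon contact. The computed answer is that along the path O1-C7 lags behind C9-C5.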